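Start with what is drawn. The diazo compound `Clc1ccc([CH:7]=[N+:2]=[N-:5])cc1` carries a chlorophenyl ring and one hydrogen on C7, and C7 is joined through N2 to the terminal nitrogen N5. The alkyne `CC(=O)[C:6]#[CH:4]` has an acetyl group on C6 and only a hydrogen on C4. In the product `CC(=O)[C:6]1=[CH:4][C@@H:7](c2ccc(Cl)cc2)[N:2]=[N:5]1` the aryl-bearing carbon is joined to the unsubstituted alkyne carbon, and the terminal nitrogen to the acetyl-bearing one. Two new bonds are needed: C7-C4 forms and N5-C6 forms. The bond C7-N2 drops to a single bond, and C4-C6 drops from a triple to a double bond. At the saddle point the reacting atoms form a ring of five atoms.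

How high is the climb to that saddle point? And which of the several numbers that go by the name of barrier is the one being quoted?

A convention comes in at this point: what follows is electronic energy at ωB97M-V/def2-TZVP on geometries from B3LYP-D3(BJ)/def2-SVP in the gas phase wherever nothing else is named, with each barrier counted from the separated molecules. For the meeting of these two molecules the calculation finds a barrier of 11.1 kcal/mol in electronic energy above the separated molecules at ωB97M-V/def2-TZVP//B3LYP-D3(BJ)/def2-SVP in the gas phase.

Now the kind of energy, one layer at a time. Once the vibrations are counted at their zero point, the same saddle point shows a barrier of 12.0 kcal/mol in electronic energy with zero-point energy above the separated molecules at ωB97M-V/def2-TZVP//B3LYP-D3(BJ)/def2-SVP in the gas phase. With the thermal terms added, the result is a barrier of 11.7 kcal/mol in enthalpy above the separated molecules at ωB97M-V/def2-TZVP//B3LYP-D3(BJ)/def2-SVP in the gas phase. The next layer is the free energy, and here going from electronic energy to free energy (harmonic, 1 atm) at B3LYP-D3(BJ)/def2-SVP in the gas phase raises the barrier, counted from the separated molecules, by 12.7 kcal/mol. On the reference energies that makes a barrier of 23.8 kcal/mol in free energy (harmonic, 1 atm) above the separated molecules at ωB97M-V/def2-TZVP//B3LYP-D3(BJ)/def2-SVP in the gas phase. Treating the softest vibrations in another way, the computed value is a barrier of 25.3 kcal/mol in free energy (low modes after Grimme, 1 atm) above the separated molecules at ωB97M-V/def2-TZVP//B3LYP-D3(BJ)/def2-SVP in the gas phase. The standard state of a free energy for dissolved species is the agreed reference concentration of one mole per litre, used in place of the reference pressure of a gas. Quoted that way, the saddle point stands at a barrier of 23.4 kcal/mol in free energy (low modes after Grimme, 1 M) above the separated molecules at ωB97M-V/def2-TZVP//B3LYP-D3(BJ)/def2-SVP in the gas phase.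

What do other methods say on the same geometries? Side by side, with the saddle point and the minima on both sides kept as optimised at B3LYP-D3(BJ)/def2-SVP, the barrier in electronic energy above the separated molecules in the gas phase comes to 7.7 kcal/mol at B3LYP-D3(BJ)/def2-SVP, 12.5 kcal/mol at B3LYP/6-31G(d), 10.9 kcal/mol at M06-2X/6-311+G(d,p), 10.1 kcal/mol at M06-2X/6-31G(d) and 11.1 kcal/mol at ωB97M-V/def2-TZVP. Against the method that supplied the geometries, in electronic energy in the gas phase, the change from B3LYP-D3(BJ)/def2-SVP to B3LYP/6-31G(d)//B3LYP-D3(BJ)/def2-SVP raises the barrier, counted from the separated molecules, by 4.8 kcal/mol. For the two other functional and basis combinations, in electronic energy in the gas phase, the change from B3LYP-D3(BJ)/def2-SVP to M06-2X/6-311+G(d,p)//B3LYP-D3(BJ)/def2-SVP raises the barrier, counted from the separated molecules, by 3.2 kcal/mol, and in electronic energy in the gas phase, the change from B3LYP-D3(BJ)/def2-SVP to M06-2X/6-31G(d)//B3LYP-D3(BJ)/def2-SVP raises the barrier, counted from the separated molecules, by 2.4 kcal/mol.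

What does a surrounding solvent model do? For the one solvent, going from the gas phase to the SMD (solvation model based on density) continuum model of toluene at B3LYP-D3(BJ)/def2-SVP, in electronic energy, moves the barrier, counted from the separated molecules, by 0.3 kcal/mol, which counts as about the same. For the other, going from the gas phase to the SMD (solvation model based on density) continuum model of acetonitrile at B3LYP-D3(BJ)/def2-SVP, in electronic energy, moves the barrier, counted from the separated molecules, by 0.9 kcal/mol, which counts as about the same.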